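`O=[C:7]1[C@@H:3]2C[C@@H](c3ccsc3)[C@@H:5]([CH:1]=[CH:6]2)[O:8]1`

A: Start with the drawing. C3 carries the lactone carbonyl carbon C7 and has a methylene neighbour. C5 carries the ring oxygen O8, and its saturated carbon neighbour bears the thiophene ring. C1 and C6 share the ring double bond, with C6 attached to C3 and C1 attached to C5.

B: And the reaction as a whole?

A: Drawn in full, it is `O=[C:7]1[C@@H:3]2C[C@@H](c3ccsc3)[C@@H:5]([CH:1]=[CH:6]2)[O:8]1>>O=[C:7]=[O:8].c1cc([C@@H]2C[CH:3]=[CH:6][CH:1]=[CH:5]2)cs1`.

A: As drawn, from left to right, this step is a retro-Diels-Alder loss of carbon dioxide from the bicyclic adduct of a 2-pyrone and an alkene.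

B: Which bonds change?

A: C3-C7 breaks and C5-O8 breaks. C3-C6 rises to a double bond, C1-C5 rises to a double bond, O8-C7 rises to a double bond and C6-C1 drops to a single bond. The six-membered carbocycle stays whole and keeps the thiophene ring, and the bridge leaves as carbon dioxide.

B: What would someone holding only these structures forecast for the energy of the step?

A: The forecaster reasoned that carbon dioxide would be an exceptionally stable fragment to release. It thought the new conjugated diene would add to that gain. It argued that opening the bicyclic framework should add more. The forecaster reasoned that two sigma bonds traded for two pi bonds would temper the release, and that electronic energy alone would miss part of the advantage of fragmentation. It expected a downhill step.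

B: And for the climb?

A: The forecaster reasoned that a bridged lactone should extrude carbon dioxide on heating, and it inferred the height of the barrier from that.

B: Now the calculation. How high is the saddle point?

A: The setting, unless another is named: electronic energy, ωB97M-V/def2-TZVP//B3LYP-D3(BJ)/def2-SVP, the gas phase, with a barrier measured from the reactant at its lowest located minimum. The calculation finds a 38.6 kcal/mol barrier in electronic energy above the reactant at its lowest located minimum at ωB97M-V/def2-TZVP//B3LYP-D3(BJ)/def2-SVP in the gas phase. The blind forecast of 30.0 kcal/mol for the barrier in electronic energy above the reactant at its lowest located minimum at ωB97M-V/def2-TZVP//B3LYP-D3(BJ)/def2-SVP in the gas phase lies 8.6 kcal/mol under the calculated value.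

B: What do other levels make of the same geometries?

A: Level after level on the same structures (the saddle point and the minima on both sides, from B3LYP-D3(BJ)/def2-SVP), the barrier in electronic energy above the reactant at its lowest located minimum in the gas phase reads 31.6 kcal/mol at B3LYP-D3(BJ)/def2-SVP, 30.9 kcal/mol at B3LYP-D3(BJ)/6-31G(d), 35.2 kcal/mol at PBE0-D3(BJ)/def2-TZVP, 35.8 kcal/mol at ωB97X-D/6-311+G(d,p) and 38.6 kcal/mol at ωB97M-V/def2-TZVP.

B: Taken one by one against the level of the geometry?

A: One comparison keeps the functional: set against B3LYP-D3(BJ)/def2-SVP, B3LYP-D3(BJ)/6-31G(d)//B3LYP-D3(BJ)/def2-SVP moves the barrier, counted from the reactant at its lowest located minimum, by 0.7 kcal/mol: the two values count as about the same; both barriers are in electronic energy in the gas phase. Another swaps it: set against B3LYP-D3(BJ)/def2-SVP, PBE0-D3(BJ)/def2-TZVP//B3LYP-D3(BJ)/def2-SVP raises the barrier, counted from the reactant at its lowest located minimum, by 3.6 kcal/mol; both barriers are in electronic energy in the gas phase. The third swap reads like this in full: set against B3LYP-D3(BJ)/def2-SVP, ωB97X-D/6-311+G(d,p)//B3LYP-D3(BJ)/def2-SVP raises the barrier, counted from the reactant at its lowest located minimum, by 4.2 kcal/mol; both barriers are in electronic energy in the gas phase.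

B: And with a continuum around the molecule?

A: Four cases, one at a time: at B3LYP-D3(BJ)/def2-SVP, in electronic energy, a conductor-like polarizable continuum model of acetonitrile in place of the gas phase lowers the barrier, counted from the reactant at its lowest located minimum, by 2.3 kcal/mol. Next, at B3LYP-D3(BJ)/def2-SVP, in electronic energy, the SMD (solvation model based on density) continuum model of acetonitrile in place of the gas phase lowers the barrier, counted from the reactant at its lowest located minimum, by 1.9 kcal/mol. Then, at B3LYP-D3(BJ)/def2-SVP, in electronic energy, a conductor-like polarizable continuum model of toluene in place of the gas phase lowers the barrier, counted from the reactant at its lowest located minimum, by 1.2 kcal/mol. Finally, at B3LYP-D3(BJ)/def2-SVP, in electronic energy, the SMD (solvation model based on density) continuum model of toluene in place of the gas phase moves the barrier, counted from the reactant at its lowest located minimum, by 0.9 kcal/mol: the two values count as about the same.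

B: Where does the step lead?

A: The path ends at a reaction energy of -4.4 kcal/mol in electronic energy between the minima at the two ends of the path at ωB97M-V/def2-TZVP//B3LYP-D3(BJ)/def2-SVP in the gas phase. The same minima give a reaction energy of -7.7 kcal/mol in electronic energy between the minima at the two ends of the path at B3LYP-D3(BJ)/def2-SVP in the gas phase. The separated molecules show a reaction energy of -1.3 kcal/mol in electronic energy between the separate, relaxed molecules of the two sides at ωB97M-V/def2-TZVP//B3LYP-D3(BJ)/def2-SVP in the gas phase. The blind forecast of -15.0 kcal/mol for the reaction energy in electronic energy between the separate, relaxed molecules of the two sides at ωB97M-V/def2-TZVP//B3LYP-D3(BJ)/def2-SVP in the gas phase lies 13.7 kcal/mol under the calculated value.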